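Look at the drawn structures on the board: `C1[CH2:5][C@@H](c2cccc(c2)S(=O)(=O)OC(F)(F)F)CN(C1)CC.c12c(C([N:2]([O:3])C1=O)=O)cccc2>>c1ccc(cc1S(=O)(=O)OC(F)(F)F)[C@@H]1[CH:5]CCN(C1)CC.c1cccc2c1C([N:2](C2=O)[OH:3])=O`. On the left you have the substrate, a six-membered ring holding one nitrogen, and that nitrogen bears an ethyl group. An aryl ring with a trifluoromethoxysulfonyl group hangs on the ring methine next to C5. Its partner is the phthalimide oxyl, with the radical on O3. Which bonds change? C5-H5 breaks and H5-O3 forms, and in the product O3 carries the former H5 as a hydroxy group on N2.

As drawn, the step is a hydrogen atom transfer to the phthalimide N-oxyl radical.

The forecaster was given the structures, the bonds that change, the method and what was asked, and no number. So what would you expect at C5? The forecaster reasoned that C5 was an ordinary secondary ring methylene, three bonds from the ring nitrogen. It judged that the nitrogen lone pair could offer the new radical little stabilization at that distance. The forecaster argued that the aryl ring could not delocalize the radical, because C5 was next to the benzylic methine and was not benzylic itself. The forecaster assumed that the carbon-hydrogen bond being broken was stronger than the oxygen-hydrogen bond being formed. The step should therefore be clearly endothermic. Such a step should have a late transition state, with H5 past the midpoint. That would mean a stretched C5-H5 and a largely formed H5-O3 at the saddle point. For the barrier, the forecaster combined the endothermicity with an intrinsic barrier for transfer between carbon and oxygen. It reasoned that the radical probably sat against the polar amine or the aryl ring before reaction, and that losing this attraction should add to the barrier.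

What of the bond that breaks? The computation gives C5-H5 measuring 1.09 Å at the path's reactant end and a C5-H5 distance of 1.34 Å at the saddle point. The forecast of 1.31 Å for C5-H5 ended up 0.03 Å too short.

And the bond that forms? Here you read an H5-O3 distance of 0.98 Å at the product end and an H5-O3 distance of 1.21 Å in the transition state. The forecast of 1.19 Å for H5-O3 lay 0.02 Å too short. Inside the phthalimide oxyl you find N2-O3 measuring 1.25 Å at the start of the path, an N2-O3 distance of 1.33 Å at the saddle and an N2-O3 distance of 1.36 Å at the product end of the path.

Now a word on the energies: the measure is gas-phase electronic energy, from the complex of both partners. OrbMol v2 (a neural network potential) gave both energies and geometries. The potential was fitted to ωB97M-V with def2-TZVPD. A small network taught on like steps at the potential's target DFT level adjusted the electronic energies and left the geometries unchanged. The step comes out with a 15.3 kcal/mol reaction energy between the two end minima, with the products together as one complex. How high is the climb? The saddle point carries a 24.7 kcal/mol barrier. The blind guess of 20.0 kcal/mol for the barrier was 4.7 kcal/mol too low. Only one starting arrangement and conformer of the partners was followed. Zero-point energy is missing from the electronic energies, and a hydrogen moves in this step.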